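`C[C:9]12O[CH:8]1[CH:2]2[CH:7]=O`

The ring of atoms in which the bonds change has four members at the saddle point, C2, C7, C8 and C9, and it belongs to this reaction: `C[C:9]12O[CH:8]1[CH:2]2[CH:7]=O>>C[C:9]1=[CH:2][CH:8]([CH:7]=O)O1`. The steps of one class all share one pattern of changing bonds between the same elements; in this step a carbon-carbon bond forms, two carbon-carbon bonds break and a carbon-carbon single bond becomes a double bond; the members are steps that start from one molecule, taken from two public data sets and computed anew. The sorting looks at the changing bonds and at which of them share an atom, at nothing beyond in the molecule; the members hold up to 10 non-hydrogen atoms.

Notes on the drawing. The reactant is a compact bicyclic molecule with four ring atoms: C2, C8, C9 and one oxygen. Two three-membered rings share an edge between C8 and C9: one is all carbon and has C2 as its third atom, the other has the oxygen as its third atom. C9 carries the methyl group and the ring oxygen, on top of its bonds to C2 and C8. C8 carries one hydrogen and that same oxygen. C2 carries one hydrogen and the formyl group, whose carbon is C7, with its own hydrogen and its carbonyl oxygen. The one double bond drawn in the reactant is that carbonyl.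

Now the changes. C9-C8, the shared edge, breaks. C2-C7 breaks as well, and C8-C7 forms. C9-C2 rises to a double bond. New in the product is a single four-membered ring of C9, C2, C8 and the oxygen, with a carbon-carbon double bond inside it. C9 now bears the methyl group, C2 bears its hydrogen alone, and C8 bears the formyl group, its hydrogen and the oxygen.

B3LYP-D3(BJ)/def2-SVP for energies, geometries and harmonic frequencies alike, an ideal gas at 298.15 K and 1 atm; in this class one molecule passes through the saddle point, and barriers count from the minimum at the reactant end of the path. To reach a free energy of activation the electronic barrier is corrected for zero-point energy, for thermal enthalpy and, through minus the temperature times its change, for entropy. -1.0 kcal/mol: that is the correction of this step, whose barrier is 40.4 kcal/mol in electronic energy and 39.4 kcal/mol in free energy. Four in five of 406 counted steps of the class show a correction from -3.5 kcal/mol to -1.0 kcal/mol, median -2.1 kcal/mol; this step's correction lies at the upper end of that range. To estimate a further step of this class, take 2.1 kcal/mol off its electronic barrier and expect to be within 1.4 kcal/mol, as for at least four in five counted steps. Here: 38.3 kcal/mol with the median correction, 39.4 kcal/mol by the calculation: 1.1 kcal/mol apart, inside the margin.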